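Let us look at what sits on the reacting atoms in `CO/[CH:7]=[CH:5]/[CH:9]=[CH2:8].COC(=O)C[CH:6]=[O:4]>>COC(=O)C[C@@H:6]1[C@@H:7](OC)[CH:5]=[CH:9][CH2:8][O:4]1`. C7 carries the methoxy group, and the chain of four carbons runs from there through C5 and C9 to C8, a methylene end. In the partner, C6 carries one hydrogen and a methylene group that leads on to the ester group, and C6 is doubly bonded to O4. As drawn, from left to right, this step is a hetero-Diels-Alder reaction of a diene with a heterodienophile. Reading the two sides, C7-C6 forms and C8-O4 forms, which closes a ring of six atoms in the product. C6-O4 drops to a single bond, C7-C5 and C9-C8 drop to single bonds, and C5-C9 rises to a double bond.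

We optimise the saddle point and the minima on both sides at B3LYP-D3(BJ)/def2-SVP, and every other level here is a single point on those geometries. At that saddle point the reacting atoms form a ring of six atoms, and the transition state is exo. We have one saddle point and a row of levels in front of us. How high is the barrier at each level, and how far apart do the numbers stand? One convention for everything that comes: unless the sentence names something else, read every energy as electronic energy at B3LYP-D3(BJ)/def2-SVP in the gas phase and every barrier as measured from the separated molecules.

We take the levels one functional after another, and within a functional one basis set after another. Set against B3LYP-D3(BJ)/def2-SVP, B3LYP/def2-SVP//B3LYP-D3(BJ)/def2-SVP raises the barrier, counted from the separated molecules, by 9.3 kcal/mol; both barriers are in electronic energy in the gas phase. With another functional and another basis set, set against B3LYP-D3(BJ)/def2-SVP, M06-2X/6-31G(d)//B3LYP-D3(BJ)/def2-SVP raises the barrier, counted from the separated molecules, by 1.9 kcal/mol; both barriers are in electronic energy in the gas phase. We keep one functional for the last pair of levels and change the basis set. Set against B3LYP-D3(BJ)/def2-SVP, ωB97X-D/6-311+G(d,p)//B3LYP-D3(BJ)/def2-SVP raises the barrier, counted from the separated molecules, by 7.7 kcal/mol; both barriers are in electronic energy in the gas phase. With the other basis set of the pair, set against B3LYP-D3(BJ)/def2-SVP, ωB97X-D/def2-TZVP//B3LYP-D3(BJ)/def2-SVP raises the barrier, counted from the separated molecules, by 9.4 kcal/mol; both barriers are in electronic energy in the gas phase.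

Now the barriers themselves, in the same order of levels, with the geometry's own level at the head of the row. One set of structures, the saddle point and the minima on both sides as optimised at B3LYP-D3(BJ)/def2-SVP, gives a barrier in electronic energy above the separated molecules in the gas phase of 19.7 kcal/mol at B3LYP-D3(BJ)/def2-SVP, 29.0 kcal/mol at B3LYP/def2-SVP, 21.6 kcal/mol at M06-2X/6-31G(d), 27.4 kcal/mol at ωB97X-D/6-311+G(d,p) and 29.1 kcal/mol at ωB97X-D/def2-TZVP.

What of the energy between the two sides of the step? We start the row again at the geometry's own level, which gives a -23.0 kcal/mol reaction energy between the separate, relaxed molecules of the two sides, in electronic energy at B3LYP-D3(BJ)/def2-SVP in the gas phase. Beside it stands a -15.5 kcal/mol reaction energy between the separate, relaxed molecules of the two sides, in electronic energy at B3LYP/def2-SVP//B3LYP-D3(BJ)/def2-SVP in the gas phase. Next in the row comes a -29.5 kcal/mol reaction energy between the separate, relaxed molecules of the two sides, in electronic energy at M06-2X/6-31G(d)//B3LYP-D3(BJ)/def2-SVP in the gas phase. The last pair opens with a -22.7 kcal/mol reaction energy between the separate, relaxed molecules of the two sides, in electronic energy at ωB97X-D/6-311+G(d,p)//B3LYP-D3(BJ)/def2-SVP in the gas phase. The row closes with a -21.2 kcal/mol reaction energy between the separate, relaxed molecules of the two sides, in electronic energy at ωB97X-D/def2-TZVP//B3LYP-D3(BJ)/def2-SVP in the gas phase.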